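Question: for the step `C[CH2:5][C:1](O)(C[C:3](O)=[O:2])[NH2:8]>>[H]/[N:8]=[C:1](\O)C[C:3](O)([OH:2])[CH2:5]C`, what would one forecast from the structures alone for the barrier, for the two bonds to H8 and for the position of the transition state, and what does the calculation give?

The forecaster thought at once of an alkyl group shifting between two carbons that are not neighbours, coupled to a proton transfer. It reasoned that such a shift of a saturated carbon is poorly aligned and should cost a great deal. The forecaster argued that the hydroxyl and amino groups on C1 could support that carbon as C5 departs, and that the growing double bond to nitrogen would give N8 a reason to release H8. It thought that O2 would be a reasonable acceptor for the proton and that C3 would be able to take up the migrating carbon. Against this, the forecaster judged that C5 should have nothing to support its two partial bonds, and that the proton transfer would have an unfavourable geometry. The forecaster concluded that the barrier would lie above that of any polar addition or tautomerisation, with the carbon migration expected to be the costly part. It assumed that the proton transfer would run roughly in parallel with the carbon shift. The N-H bond should therefore be stretched and the O-H bond partly made, with the proton expected somewhat closer to oxygen than to nitrogen. The transition state was expected to be central.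

Now the structures themselves. In the reactant `C[CH2:5][C:1](O)(C[C:3](O)=[O:2])[NH2:8]`, C5 is the methylene carbon of an ethyl group on C1, which also bears a hydroxyl group and the amino group with N8 and H8. One methylene group separates C1 from the acid carbon C3 with its carbonyl oxygen O2. In the product `[H]/[N:8]=[C:1](\O)C[C:3](O)([OH:2])[CH2:5]C`, the ethyl group stands on C3, O2 carries the former H8, and C1 is doubly bonded to N8. Between the two pictures C5-C3 forms, O2-H8 forms, C1-C5 breaks and N8-H8 breaks. The reacting atoms make a ring of six atoms at the saddle point.

For the geometry there, the calculation gives C5-C3 at 2.12 Å and O2-H8 at 1.75 Å and C1-C5 at 2.44 Å and N8-H8 at 1.05 Å at the transition state. To say how far each bond has changed a convention is needed: bond orders are Wiberg bond orders in the IAO basis and charges are IAO charges, at B3LYP-D3(BJ)/def2-SVP on the data set's geometries. For the two carbon-carbon bonds the calculation gives this: C1-C5 stands at 78% of its change in bond order at the transition state, and C5-C3 stands at 44% of its change in bond order. For the two bonds to H8: N8-H8 stands at 16% of its change in bond order, and O2-H8 stands at 12% of its change in bond order. The calculation also finds a C1-N8 bond order of 1.39 and a C3-O2 bond order of 1.46. Over the four bonds, on average the four forming and breaking bonds stand at 37% of their change in bond order.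

The energies come next, and here energies are given in electronic energy at B3LYP-D3/TZVP in the gas phase, unless something else is named, and a barrier is counted from the reactant as the data set optimised it on its own. Bond orders and charges are ours, at B3LYP-D3(BJ)/def2-SVP on the geometries of the RGD1 data set; the energies are that set's own, at B3LYP-D3/TZVP; the set assigned the saddle point to this reaction with a trained classifier, and it reports no path followed from it at a DFT level. For the forward direction the calculation gives a barrier of 74.8 kcal/mol in electronic energy at B3LYP-D3/TZVP in the gas phase (above the reactant as the data set optimised it on its own). The two sides are related by a reaction energy in electronic energy at B3LYP-D3/TZVP in the gas phase (between the molecules of the two sides, each as the data set optimised it on its own) that comes to 13.0 kcal/mol. For the way back the calculation gives a reverse barrier of 61.7 kcal/mol in electronic energy at B3LYP-D3/TZVP in the gas phase (above the product as the data set optimised it on its own).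

The verdicts, item by item. On the barrier: the blind forecast of 68.0 kcal/mol for the barrier in electronic energy at B3LYP-D3/TZVP in the gas phase (above the reactant as the data set optimised it on its own) came out 6.8 kcal/mol too low. On the forming bond to H8: the blind forecast of 1.20 Å for O2-H8 at the transition state came out 0.55 Å too short. On the breaking bond to H8: the forecast of 1.32 Å for N8-H8 came out 0.27 Å too long. On the position of the saddle point: the blind forecast that the transition state would be central does not hold: this is an early transition state.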